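In `COc1ccc(/[CH:9]=[CH:3]\[CH2:5][SiH3:1])cc1>>COc1ccc([C@@H:9]([CH:3]=[CH2:5])[SiH3:1])cc1`, the bond Si1-C9 forms and the bond Si1-C5 breaks. As drawn, from left to right, this step is a 1,3-silyl shift of an allylsilane.

The reactant is a silane with one carbon substituent: Si1 carries three hydrogens and is joined to the methylene carbon C5. C5 bears two hydrogens and is bonded to C3. C3 bears one hydrogen and is joined by the double bond to C9. C9 bears one hydrogen and the benzene ring. That ring carries a methoxy group at the position para to C9, and it takes no part in the bond changes as drawn. The double bond is drawn with the ring on C9 and C5 on C3 on the same side. Counted along the chain, C5 and C9 are the two ends of the three-carbon allyl unit, with C3 in the middle, and Si1 starts on one end and has to finish on the other. The silyl group keeps its three hydrogens throughout, and no hydrogen changes its atom. Neither of the carbon-oxygen bonds of the methoxy group is touched. C3-C9 drops to a single bond and C5-C3 rises to a double bond. In the product, C9 is a stereocentre bearing hydrogen, the silyl group, the methoxyphenyl ring and C3, while C3 and C5 form a vinyl group, with C5 now a methylene end bearing two hydrogens.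

Electronic energies in the gas phase, barriers from the reactant at its lowest located minimum; both levels on geometries from B3LYP-D3(BJ)/def2-SVP. +0.1 kcal/mol: by so much this step's barrier moves from B3LYP-D3(BJ)/def2-SVP, 49.0 kcal/mol, to ωB97M-V/def2-TZVP, 49.1 kcal/mol. Among the 135 steps of its class computed alike the median move is -1.4 kcal/mol; between -2.7 kcal/mol and 0.0 kcal/mol lie eight of ten: this step lies over the upper end of that span. Add the class's median to a barrier at B3LYP-D3(BJ)/def2-SVP: in eight of ten or more of these steps the sum lay within 1.4 kcal/mol of the barrier at ωB97M-V/def2-TZVP; on a next step of the class allow for as much. For this step the sum did not come within the allowance: 47.6 kcal/mol, 1.5 kcal/mol from its barrier at ωB97M-V/def2-TZVP; with nothing added the two barriers lie 0.1 kcal/mol apart; this step is one of the 135 steps counted.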